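What is the barrier of this step in two kinds of calculation, where does the gap between them stand within its class, and what allowance does that give a next step of the class? As drawn, in `C/[CH:6]=[NH+:7]\[C-:5](N)C#N.[CH4:2]>>C[CH:6]([NH:7][CH:5](N)C#N)[CH3:2]`, C5 carries an amino group and a cyano group and is bonded to N7, while C6 carries a methyl group and one hydrogen and is double-bonded to N7. What changes in this step is this: a carbon-carbon bond forms, a carbon-hydrogen bond forms, a carbon-hydrogen bond breaks and a carbon-nitrogen double bond becomes a single bond; the class of this step holds steps that start from two molecules, taken from a public data set and computed anew, that share one pattern of such changes with it. The sorting looks at the changing bonds and at which of them share an atom, at nothing beyond in the molecules; the members hold up to 9 non-hydrogen atoms.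

One reactant, `C/[CH:6]=[NH+:7]\[C-:5](N)C#N`, has a formal positive charge on N7, which also bears one hydrogen, and a formal negative charge on C5, and the molecule carries no net charge. The other reactant, `[CH4:2]`, is methane, with C2 as its carbon and H2 as the hydrogen that changes partner. C2-H2 breaks. H2 ends up on C5, where the new bond C5-H2 forms, and C2 ends up on C6, where the new bond C6-C2 forms. C6-N7 drops to a single bond. Both formal charges are gone in the product, `C[CH:6]([CH3:2])[NH:7][CH:5](N)C#N`, in which C6 now bears two methyl groups and a hydrogen, C5 bears the former H2 beside its amino and cyano groups, and N7 is a neutral secondary amine nitrogen.

Gas phase, electronic energies, barriers from the separated molecules; the geometries come from B3LYP-D3(BJ)/def2-SVP. The barrier of this step: 44.1 kcal/mol at B3LYP-D3(BJ)/def2-SVP; 43.4 kcal/mol at ωB97M-V/def2-TZVP; the move, -0.7 kcal/mol. Its class, 54 steps computed alike, has a median of +3.3 kcal/mol for that change, with eight of ten from +0.2 kcal/mol to +5.4 kcal/mol: this step lies under the lower end of that span. Take the barrier at B3LYP-D3(BJ)/def2-SVP of a next step computed alike and add the median of its class; the barrier at ωB97M-V/def2-TZVP should lie within 3.1 kcal/mol of that: eight of ten or more of the counted steps lay inside. With nothing added this step's barriers at B3LYP-D3(BJ)/def2-SVP and at ωB97M-V/def2-TZVP lie 0.7 kcal/mol apart; adding the median gives 47.4 kcal/mol and leaves 4.0 kcal/mol: outside the allowance; for this one step adding the median widens the miss. This step belongs to the 54 steps counted.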